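Start with the groups on the reacting atoms in `C=[C:9]([C:2](N)=[C:8](N)[NH2:1])[CH3:7]>>[CH4:7].[H]/[N:1]=[C:8](\N)[C:2](N)=[C:9]=C`. C8 carries two amino groups, the reacting one with N1 and a second one. C2, joined to C8 by a double bond, carries a third amino group. C9, joined to C2 by a single bond, carries the methyl carbon C7 and a double bond to a methylene end. In this step a carbon-hydrogen bond forms, a carbon-carbon bond breaks, a hydrogen-nitrogen bond breaks, a carbon-carbon single bond becomes a double bond, a carbon-nitrogen single bond becomes a double bond and a carbon-carbon double bond becomes a single bond; the steps of its class, steps that start from one molecule, taken from a public data set and computed anew, all share this pattern of bonds between the same elements. For the class it counts which bonds change and which of them share an atom, nothing else in the molecule; no member has more than 9 non-hydrogen atoms. The starting molecule is an open chain, and every atom in it is neutral as drawn. H1 is one of the two hydrogens on N1, and it ends up on the methyl carbon. N1-H1 breaks, C7-C9 breaks and C7-H1 forms, which takes C7 off the chain as methane. Along the chain, C8-N1 rises to a double bond, C2-C8 drops to a single bond and C2-C9 rises to a double bond. At the saddle point the reacting atoms form a ring of six atoms. Beside methane the reaction gives an allene, with C9 now bearing a double bond on each side, and N1 is now an imine nitrogen bearing one hydrogen. Geometries from B3LYP-D3(BJ)/def2-SVP; on them electronic energies in the gas phase, barriers from the minimum at the reactant end of the path. The barrier of this step: 72.7 kcal/mol at B3LYP/def2-SVP; 73.0 kcal/mol at B3LYP-D3(BJ)/def2-SVP; the move, +0.3 kcal/mol. Eight of ten of the 30 steps of its class computed alike show a move between -1.4 kcal/mol and 0.0 kcal/mol, with a median of -0.5 kcal/mol: this step lies over the upper end of that span. A small median move, -0.5 kcal/mol: the allowance is what to mind; what carries over to a next step computed alike is the barrier at B3LYP/def2-SVP plus the class's median, with an allowance of 0.9 kcal/mol, as an estimate of the barrier at B3LYP-D3(BJ)/def2-SVP: the sum lay that near in eight of ten or more of the steps counted. With nothing added this step's barriers at B3LYP/def2-SVP and at B3LYP-D3(BJ)/def2-SVP lie 0.3 kcal/mol apart; adding the median gives 72.2 kcal/mol and leaves 0.8 kcal/mol: within the allowance; here the barrier at B3LYP/def2-SVP taken as it is lies nearer than the sum; the allowance is the longer of the span's two sides from the median, so a step beyond the end nearer the median can still lie within the allowance. The 30 steps counted include this step.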